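`F/[CH:7]=[CH:6]/[CH:3]=[CH2:1].COc1ccccc1[CH:8]=[O:4]`

The bonds that have to be made are C7-C8 and C1-O4, in the reaction as drawn: `F/[CH:7]=[CH:6]/[CH:3]=[CH2:1].COc1ccccc1[CH:8]=[O:4]>>COc1ccccc1[C@@H:8]1[C@H:7](F)[CH:6]=[CH:3][CH2:1][O:4]1`. As drawn, from left to right, this step is a hetero-Diels-Alder reaction of a diene with a heterodienophile. On the left, C7 carries the fluorine at one end of the four-carbon chain, and C1 is the methylene end. C8 is the carbonyl carbon on the benzene ring that bears the methoxy group, and O4 is its oxygen. C8-O4 drops to a single bond. C7-C6 drops to a single bond, C3-C1 drops to a single bond, and C6-C3 rises to a double bond. The product holds a six-membered ring of O4, C1, C3, C6, C7 and C8, with the fluorine on C7 and the methoxy-bearing benzene ring on C8.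

The saddle point and the minima on both sides were optimised at B3LYP-D3(BJ)/def2-SVP in the gas phase, and every other level taken up below is a single point on those geometries. At that saddle point the reacting atoms form a ring of six atoms, and the transition state is endo.

Two questions stay open. How high does this saddle point stand above the separated molecules at each level? And what reaction energy does each level assign to the step?

Unless the sentence names something else, read every energy as electronic energy at B3LYP-D3(BJ)/def2-SVP in the gas phase and every barrier as measured from the separated molecules. The geometry's own level supplies the reference, and the calculation gives a 20.9 kcal/mol barrier at B3LYP-D3(BJ)/def2-SVP in the gas phase, in electronic energy, above the separated molecules. For the step as a whole it gives a -21.6 kcal/mol reaction energy at B3LYP-D3(BJ)/def2-SVP in the gas phase, in electronic energy, between the separate, relaxed molecules of the two sides.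

Now the functional alone is exchanged, and the basis set of the optimisation stays. What height does the saddle point take there? On those geometries the calculation yields a 24.7 kcal/mol barrier at ωB97X-D/def2-SVP//B3LYP-D3(BJ)/def2-SVP in the gas phase, in electronic energy, above the separated molecules. For the whole step the computed value is a -27.2 kcal/mol reaction energy at ωB97X-D/def2-SVP//B3LYP-D3(BJ)/def2-SVP in the gas phase, in electronic energy, between the separate, relaxed molecules of the two sides. Going from B3LYP-D3(BJ)/def2-SVP to ωB97X-D/def2-SVP//B3LYP-D3(BJ)/def2-SVP, in electronic energy in the gas phase, raises the barrier, counted from the separated molecules, by 3.8 kcal/mol.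

The next level retains that functional and exchanges the basis set. The same two questions apply. Here the saddle point stands at a 27.5 kcal/mol barrier at ωB97X-D/6-311+G(d,p)//B3LYP-D3(BJ)/def2-SVP in the gas phase, in electronic energy, above the separated molecules. The step as a whole comes out with a -23.3 kcal/mol reaction energy at ωB97X-D/6-311+G(d,p)//B3LYP-D3(BJ)/def2-SVP in the gas phase, in electronic energy, between the separate, relaxed molecules of the two sides. Going from B3LYP-D3(BJ)/def2-SVP to ωB97X-D/6-311+G(d,p)//B3LYP-D3(BJ)/def2-SVP, in electronic energy in the gas phase, raises the barrier, counted from the separated molecules, by 6.6 kcal/mol.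

There remains one further level, where functional and basis set both differ from those of the optimisation. How high is the saddle point here? On the same geometries the calculation returns a 26.1 kcal/mol barrier at M06-2X/def2-TZVP//B3LYP-D3(BJ)/def2-SVP in the gas phase, in electronic energy, above the separated molecules. For the step as a whole, the computed figure is a -24.4 kcal/mol reaction energy at M06-2X/def2-TZVP//B3LYP-D3(BJ)/def2-SVP in the gas phase, in electronic energy, between the separate, relaxed molecules of the two sides. Going from B3LYP-D3(BJ)/def2-SVP to M06-2X/def2-TZVP//B3LYP-D3(BJ)/def2-SVP, in electronic energy in the gas phase, raises the barrier, counted from the separated molecules, by 5.2 kcal/mol.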